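On the alkene `CO[C:3](C)=[CH2:6]`, isopropenyl methyl ether, C3 carries two groups, a methoxy group attached through its oxygen and a methyl group, while its neighbour C6 carries two hydrogens. Both substituents therefore stand on one end of the double bond between C3 and C6. The partner is diazomethane, `[CH2:8]=[N+:5]=[N-:1]`, a chain of three heavy atoms. Its carbon, C8, carries two hydrogens and is doubly bonded to the central atom N5, which is doubly bonded in turn to the terminal atom N1. As drawn, N5 has a formal positive charge and N1 a formal negative charge. Neither nitrogen bears a substituent, so hydrogen is the only thing attached to this chain.

The whole change is drawn as one step, `[CH2:8]=[N+:5]=[N-:1].CO[C:3](C)=[CH2:6]>>CO[C@:3]1(C)[CH2:8][N:5]=[N:1][CH2:6]1`. In it, C8-C3 forms, a new carbon-carbon bond joining the methylene carbon of diazomethane to the carbon that bears the methoxy and methyl groups. N1-C6 forms as well, a new carbon-nitrogen bond at the unsubstituted end of the alkene. C3-C6 drops to a single bond, and C8-N5 drops to a single bond. N5-N1 is drawn as a double bond in both diazomethane and the product. At the transition state the reacting atoms form a ring of five atoms.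

The product, `CO[C:3]1(C)[CH2:8][N:5]=[N:1][CH2:6]1`, is a neutral ring of five atoms, with the two nitrogens adjacent. Going round the ring, the order is C3, C8, N5, N1, C6, and back to C3. The methoxy and methyl groups both stay on C3, which now stands between two methylene carbons, C8 and C6. C8 is attached to N5 and C6 to N1, and each keeps its two hydrogens.

This reaction's class has a card, which rests on 55 reactions of our own computing; each is, as drawn, a 1,3-dipolar cycloaddition of a diazo compound to an alkene, and has a path that joins its two ends; all of them are computed here along the path that bonds the substituted carbon of the alkene to the carbon end of the dipole, pair a diazo compound with a 1,1-disubstituted alkene, and vary in the group on the diazo carbon and in the second group on the carbon that bears a methyl group. At ωB97M-V/def2-TZVP//B3LYP-D3(BJ)/def2-SVP in the gas phase, all energies are electronic; a barrier counts from the separated molecules. Eight of ten barriers of the card lie between 13.5 kcal/mol and 24.3 kcal/mol; the median is 18.8 kcal/mol. How far such an estimate carries, the members show: left out in turn and given the median of the others, they are missed by 3.3 kcal/mol on the mean; for 47% of them the estimate lies within two kcal/mol. Made without this reaction, the estimate is 18.7 kcal/mol. The calculation gives a barrier of 24.3 kcal/mol. Against the card's middle eight tenths this barrier lies at the span's upper edge. The estimate came out 5.6 kcal/mol too low, a miss larger than the card's mean error of 3.3 kcal/mol. At the saddle point, for C8-C3 the card's middle eight tenths run from 2.23 Å to 2.31 Å, the card's estimate is 2.27 Å, the calculated length 2.20 Å; for N1-C6 the card's middle eight tenths run from 2.04 Å to 2.27 Å, the card's estimate is 2.12 Å, the calculated length 2.27 Å. As judged by how far its bonds have changed, the saddle point is early.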